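In `C/[CH:3]=[CH:1]/[CH2:8][O:9]/[CH:5]=[CH:4]/[N+](=O)[O-]` a nitro group sits on C4, one end of the enol ether double bond C4-C5, and the other end, C5, is bonded to the ether oxygen O9. That oxygen carries the methylene carbon C8, which is joined to the alkene carbon C1. The alkene partner C3 bears a methyl group. The chain C3, C1, C8, O9, C5, C4 thus links the two alkene termini through an allylic ether bridge.

The product `C[C@@H:3]([CH:1]=[CH2:8])[C@@H:4]([N+](=O)[O-])[CH:5]=[O:9]` shows what has to happen. C4-C3 forms as a new carbon-carbon bond, and O9-C8 breaks. C5-O9 rises to a double bond and gives the aldehyde, while C8-C1 rises to a double bond and gives the terminal vinyl group. C4-C5 drops to a single bond, and C1-C3 drops to a single bond as well. C3 and C4 both become stereocentres, the one carrying methyl and vinyl, the other carrying the nitro and formyl groups. At the saddle point the reacting atoms form a ring of six atoms with a chair shape, located at B3LYP-D3(BJ)/def2-SVP, the level that also supplied the minima on both sides.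

How high is the barrier of this step, and what number does each of the other levels attach to the same set of structures? A convention is needed before any value is quoted: energies are given in electronic energy at B3LYP-D3(BJ)/def2-SVP in the gas phase, unless something else is named, and a barrier is counted from the reactant at its lowest located minimum.

For the barrier, keeping the structures of the saddle point and of the minima on both sides as B3LYP-D3(BJ)/def2-SVP gave them, the barrier in electronic energy above the reactant at its lowest located minimum in the gas phase is 24.9 kcal/mol at B3LYP-D3(BJ)/def2-SVP, 29.7 kcal/mol at B3LYP/def2-SVP, 28.1 kcal/mol at PBE0-D3(BJ)/def2-TZVP and 31.6 kcal/mol at ωB97X-D/def2-TZVP.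

What does the step release or cost? With the geometry's own level the computation arrives at a -9.6 kcal/mol reaction energy in electronic energy between the separate, relaxed molecules of the two sides at B3LYP-D3(BJ)/def2-SVP in the gas phase. Omitting the dispersion term yields a -5.9 kcal/mol reaction energy in electronic energy between the separate, relaxed molecules of the two sides at B3LYP/def2-SVP//B3LYP-D3(BJ)/def2-SVP in the gas phase. The next level returns a -9.0 kcal/mol reaction energy in electronic energy between the separate, relaxed molecules of the two sides at PBE0-D3(BJ)/def2-TZVP//B3LYP-D3(BJ)/def2-SVP in the gas phase, and the remaining one a -10.7 kcal/mol reaction energy in electronic energy between the separate, relaxed molecules of the two sides at ωB97X-D/def2-TZVP//B3LYP-D3(BJ)/def2-SVP in the gas phase.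

The differences against the geometry's own level can then be taken in the same order. For the dispersion term, at B3LYP-D3(BJ)/def2-SVP, in electronic energy, the D3(BJ) dispersion term lowers the barrier, counted from the reactant at its lowest located minimum, by 4.8 kcal/mol. For the first of the two single-point levels with another basis set, going from B3LYP-D3(BJ)/def2-SVP to PBE0-D3(BJ)/def2-TZVP//B3LYP-D3(BJ)/def2-SVP, in electronic energy in the gas phase, raises the barrier, counted from the reactant at its lowest located minimum, by 3.2 kcal/mol. For the second, going from B3LYP-D3(BJ)/def2-SVP to ωB97X-D/def2-TZVP//B3LYP-D3(BJ)/def2-SVP, in electronic energy in the gas phase, raises the barrier, counted from the reactant at its lowest located minimum, by 6.7 kcal/mol.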